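Student: When the methoxycarbonyl group on the alkene is replaced by a methyl group, what happens to the reaction with the nitrogen dipole?

Tutor: Does that one change touch both new bonds at the transition state, or just the one at the carbon that carries the group? Let us start from the drawing, `CC[N-:7]/[N+:2](C)=[N:4]/C.COC(=O)[CH:9]=[CH2:6]>>CC[N:7]1[N:2](C)[N:4](C)[CH2:6][C@H:9]1C(=O)OC`, and take it slowly. The dipole `CC[N-:7]/[N+:2](C)=[N:4]/C` has three nitrogens in a row: N7 with the formal negative charge and an ethyl group, N2 in the middle with the formal positive charge and a methyl group, and N4 at the other end with a methyl group. The alkene `COC(=O)[CH:9]=[CH2:6]` has C6 as its methylene end and C9 as the carbon bearing the methoxycarbonyl group. In the second reaction the alkene is `C[CH:9]=[CH2:6]`, with a methyl group on C9. Call these the methoxycarbonyl member and the methyl member. N4 joins C6 and N7 joins C9, so two bonds form and a ring of five atoms closes. The group that varies sits directly on an atom that gains a bond.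

What does the swap do to the barrier? What differs at the transition states? Where does each reaction end?

Now the barrier. What follows is electronic energy at ωB97M-V/def2-TZVP on geometries from B3LYP-D3(BJ)/def2-SVP in the gas phase, with each barrier counted from the separated molecules, wherever nothing else is named. Each member's transition state is the exo one; the endo paths are not compared here. In the calculation, going from the methoxycarbonyl member to the methyl member raises the barrier in electronic energy above the separated molecules at ωB97M-V/def2-TZVP//B3LYP-D3(BJ)/def2-SVP in the gas phase by 7.6 kcal/mol, from 13.1 kcal/mol to 20.7 kcal/mol.

For the transition states, a word on the bonds: the bond orders are of Wiberg's kind, in the IAO basis, at B3LYP-D3(BJ)/def2-SVP. The group stands on C9. How far has N7-C9 come in each member? The share of its change in bond order that N7-C9 has made at the transition state of the methyl member, 39%, is larger than that at the transition state of the methoxycarbonyl member, 28%. Now C6, the other carbon of the alkene: what of N4-C6? The share of its change in bond order that N4-C6 has made at the transition state of the methoxycarbonyl member, 52%, is larger than that at the transition state of the methyl member, 43%. Within each member, which of the two bonds is further along? At the transition state of the methoxycarbonyl member, N4-C6 is further along than N7-C9, while N4-C6 and N7-C9 are about equally far along at the transition state of the methyl member. How evenly do the two bonds change? The synchronicity at the transition state of the methoxycarbonyl member, 0.71, is smaller than that at the transition state of the methyl member, 0.96. And the two bonds as a pair? The mean share of their change in bond order that the two forming bonds have made at the transition state of the methoxycarbonyl member, 40%, and that at the transition state of the methyl member, 41%, are about the same. Where on the path does each transition state stand? The transition state of the methoxycarbonyl member is early, and the transition state of the methyl member is central.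

Where does each reaction end? The reaction energy in electronic energy between the separate, relaxed molecules of the two sides at ωB97M-V/def2-TZVP//B3LYP-D3(BJ)/def2-SVP in the gas phase for the methoxycarbonyl member, -32.1 kcal/mol, is higher than that for the methyl member, -36.7 kcal/mol.

Does the barrier go along with the share that N7-C9 has made at the transition state?

In this pair the lower barrier in electronic energy above the separated molecules at ωB97M-V/def2-TZVP//B3LYP-D3(BJ)/def2-SVP in the gas phase goes with the smaller share of its change in bond order that N7-C9 has made at the transition state.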